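Look at the reaction on the board: `CC(C)C[C:7]([C:9](C)=[O:10])=[C:5]=[O:6].FC(F)(F)[CH:4]=[O:1]>>CC(C)C[C:7]1=[C:9](C)[O:10][C@@H:4](C(F)(F)F)[O:1][C:5]1=[O:6]`. Two bonds have to be made, O10-C4 and C5-O1. And which have to be broken? None, as drawn: every atom keeps the neighbours it starts with, and the rest of the change is a change of bond order.

What do you have on the left? One partner is a ketene: C7 is double-bonded to C5, and C5 is double-bonded to O6. C7 also holds an isobutyl group and an acetyl group, whose carbonyl is C9 and O10, with a methyl group on C9. The other partner is trifluoroacetaldehyde: C4 bears one hydrogen and the trifluoromethyl group and is double-bonded to O1.

Where do the two new bonds lead? Walk round the atoms: O10 joins C4, C4 still holds O1, O1 joins C5, C5 still holds C7, C7 still holds C9, and C9 still holds O10. The product as drawn has a six-membered ring.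

Now count double bonds. The left side has four: O10-C9, C7-C5, C5-O6 and C4-O1. The right side has two: C9-C7 and C5-O6. So O10-C9, C7-C5 and C4-O1 each drop to a single bond, and C9-C7 rises to a double bond. C5-O6 is drawn double on both sides of the arrow.

What does each ring atom carry at the end? C5 holds O6 and O1, the carbonyl carbon of a cyclic ester group. C9 holds O10 and the methyl group. C4 holds O1, O10, its hydrogen and the trifluoromethyl group, four different groups, and the product is drawn with one configuration there.

How high is the pass between these two ends?

Each number in a solvent rests on single points at the gas-phase geometries, in electronic energy at B3LYP-D3(BJ)/def2-SVP, and is set against the gas phase; the barrier is counted from the complex of the two partners; up to 0.5 kcal/mol counts as about the same. The calculation finds a barrier of 9.7 kcal/mol in the gas phase. In the conductor-like model acetonitrile lowers the barrier by 0.1 kcal/mol and toluene leaves it unchanged to the tenth of a kcal/mol: both count as about the same as in the gas phase. In SMD acetonitrile lowers the barrier by 0.3 kcal/mol and toluene lowers it by 0.3 kcal/mol: both count as about the same as in the gas phase. Which of the two continuum models is used, the conductor-like one or SMD, moves the barrier by no more than 0.5 kcal/mol for either solvent. Charges are IAO charges. The labelled atoms as drawn are O10, C9, C7, C5 and O6 in the ketene and C4 and O1 in the aldehyde, and at them O10-C4 and C5-O1 form, C9-C7 rises to a double bond, and O10-C9, C7-C5 and C4-O1 each drop to a single bond. The labelled atoms bear about as much charge, whatever its sign, at the transition state as at the reactant end of the path. Take 100 steps computed alike whose labelled atoms bear about as much charge, signs aside, at the transition state: acetonitrile in the conductor-like model lowers the barrier in 47 of them, leaves it about the same in 35 and raises it in 18; this step is among the 35 with about the same barrier; in SMD acetonitrile leaves this step's barrier about the same.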